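`ON[C:1](=[O:2])[C@@H:4]1[CH2:3][C@H]([NH2:7])[CH2:8][N:9]1[C:6]([c:5]1ccc(C#Cc2ccccc2)cc1)=[O:10]`

We begin at the carbonyl carbon C6, which carries O10 and, through C5, an aryl ring with a phenylethynyl group at its far end, and at the ring nitrogen N9, which sits between C4 and C8 in a five-membered ring. On the board it reads `ON[C:1](=[O:2])[C@@H:4]1[CH2:3][C@H]([NH2:7])[CH2:8][N:9]1[C:6]([c:5]1ccc(C#Cc2ccccc2)cc1)=[O:10]`. The moving part is C6-N9. The step is a rotation about the bond from carbon to nitrogen of a tertiary amide. C4 carries the hydroxamic acid group through C1, with O2 as its carbonyl oxygen, and the ring amine, holding H7, sits on the carbon next to C8. Behind energies and structures stands OrbMol v2 (a neural network potential).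

The forecaster had the drawing, the kind of step and a note on the starting form, and no number. It took the barrier to be mainly the price of breaking the donation of the nitrogen lone pair into the carbonyl, and began from the usual cost for a dialkyl amide in the gas phase. The aryl ring, competing for the carbonyl all the more with its alkynyl group, and the relief of a crowded ground state on twisting both pulled that cost down. Against them it set a hydrogen bond at the start, from the hydrogen on the nitrogen of the hydroxamic acid group to O10, which twisting weakens, and it settled on a barrier only a little under the usual cost. At the end it saw C4 and its polar group beside the aryl ring, the contact with O10 gone and only a weak, poorly aligned replacement from the ring amine, and it placed the end somewhat above the start. At the saddle point it pictured the nitrogen going pyramidal with its lone pair no longer delocalised, and the axis C6-N9 stretching.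

Now we put the computed values on the board. The side of O10 is held by C4 at the start and by C8 at the end. The dihedral angle O10-C6-N9-C4 goes from about -10° at the start to 58° at the saddle and to about 170° at the end. At the saddle point the torsion angle O10-C6-N9-C8 comes to -55°; it is about -140° at the start and about 0° at the end. At the transition state C4 and C8 straddle the carbonyl plane and lean toward O10. C6-N9 moves from 1.38 Å through 1.44 Å at the saddle to 1.36 Å. The guess of 1.44 Å for the axis at the transition state met the computed value. The sum of the three bond angles at N9 moves from 343° through about 325° at the saddle to 359°. C6-C5 turns as well on the way: at the transition state C6-C5 comes to 1.49 Å; it is 1.50 Å at the start and 1.50 Å at the end. The group joined through C4-C1 turns as well: the torsion angle C3-C4-C1-O2 goes from about -10° through -14° in the transition state to about 65°. Now we look across the ring to the amine. H7···O2 is 5.1 Å at the start, 4.8 Å at the saddle and 2.1 Å at the end. OrbMol v2 was built to copy ωB97M-V/def2-TZVPD. We write the energies in one column. Counting starts at the starting minimum, in gas-phase electronic energy. We find a saddle point 9.0 kcal/mol above the start. The path was traced from one initial conformer. The second minimum sits 7.9 kcal/mol below the first, and we read 16.9 kcal/mol for the reverse step. For the barrier the forecast stood at 16.0 kcal/mol, 7.0 kcal/mol too high. For the end minus the start the forecast came to 2.5 kcal/mol, 10.4 kcal/mol too high. Only one of the two ways over the top was followed.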